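A: Two bonds have to break in `CC(=O)O[C:2]1=[CH:4][CH2:3][C:5](=O)[O:9][CH2:8]1>>CC(=O)O[C:2]([CH:4]=[CH2:3])=[CH2:8].O=[C:5]=[O:9]`, C3-C5 and C8-O9, and none forms.

B: Which ring holds them?

A: Both lie in the six-membered ring of `CC(=O)O[C:2]1=[CH:4][CH2:3][C:5](=O)[O:9][CH2:8]1`, which runs C2, C4, C3, C5, O9, C8 and back to C2.

B: What does each atom carry as drawn?

A: C2 bears the acetoxy group and holds the double bond of the ring, to C4. C3 and C8 are the two methylene carbons, C3 between C4 and C5, and C8 between O9 and C2. C5 is the carbonyl carbon of the cyclic ester, and O9 is its ring oxygen.

B: What comes away when C3-C5 and C8-O9 are cut?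

A: C5 leaves with O9 and its carbonyl oxygen, and that fragment is `O=C=O`. The four carbons C8, C2, C4 and C3 remain as a chain with the acetoxy group on C2, and that chain is `C=CC(=C)OC(C)=O`.

B: The chain needs new double bonds. Where are they?

A: With C3-C5 broken, C3-C4 rises to a double bond. With C8-O9 broken, C2-C8 rises to a double bond. C4-C2 drops to a single bond, and O9-C5 rises to a double bond. The acetoxy group comes through unchanged as drawn.

B: How many bonds change in all?

A: Six, in the same step: two break, three rise to double bonds and one drops to a single bond. Drawn with curved arrows, the change takes three, in a closed loop through the ring.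

B: How high is the barrier for this step?

A: Each number in a solvent rests on single points at the gas-phase geometries, in electronic energy at B3LYP-D3(BJ)/def2-SVP, and is set against the gas phase; the barrier is counted from the minimum at the reactant end of the path; up to 0.5 kcal/mol counts as about the same.

B: For the loss of carbon dioxide, the calculation finds a barrier of 41.5 kcal/mol in the gas phase.

A: In acetonitrile the conductor-like model lowers the barrier by 2.2 kcal/mol and SMD lowers it by 1.7 kcal/mol.

B: In toluene the conductor-like model lowers the barrier by 1.1 kcal/mol and SMD lowers it by 0.6 kcal/mol.

A: Of the two solvents in the conductor-like model, acetonitrile gives the lower barrier, by 1.1 kcal/mol.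

B: The charges are IAO charges.

A: The labelled atoms are the ring atoms as drawn, C2, C4, C3, C5, O9 and C8: C3-C5 and C8-O9 break, C3-C4, C2-C8 and O9-C5 each rise to a double bond, and C4-C2 drops to a single bond.

B: At the transition state the labelled atoms bear about as much charge, signs aside, as at the reactant end of the path. In every 100 steps computed alike whose labelled atoms bear about as much charge, signs aside, at the transition state, acetonitrile in the conductor-like model lowers the barrier in 48, raises it in 17 and leaves it about the same in 35: this step belongs to the 48 with the lower barrier; in SMD acetonitrile lowers this step's barrier.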